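The reactant end of the path holds two molecules, the nitrone `CC(C)(C)/[CH:8]=[N+:3](/C)[O-:4]` and the alkene `C[CH:6]=[CH2:1]`. Drawn as one step, the change is `CC(C)(C)/[CH:8]=[N+:3](/C)[O-:4].C[CH:6]=[CH2:1]>>CC(C)(C)[C@@H:8]1[N:3](C)[O:4][C@@H:6](C)[CH2:1]1`. As drawn, from left to right, this step is a 1,3-dipolar cycloaddition of a nitrone to an alkene.

In the nitrone, C8 bears the tert-butyl group and one hydrogen and is joined by a double bond to N3. N3 carries a methyl group and the formal positive charge, and it is bonded to O4, which carries the formal negative charge. The atoms C8, N3 and O4 thus form a chain of three. The alkene has two carbons joined by a double bond: C1 is the methylene end, and C6 carries the methyl group and one hydrogen.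

Reading across the arrow, C8-C1 forms and O4-C6 forms: two new bonds, one at each end of that chain. In the same step, C8-N3 drops to a single bond and C1-C6 drops to a single bond. The product is a saturated ring of five atoms, with one nitrogen and one oxygen next to each other and three carbons. The tert-butyl group stands on the ring carbon next to nitrogen, the methyl group stands on the ring carbon next to oxygen, and a methylene group lies between these two carbons. The drawn product carries no formal charges. The transition state on this path is the endo one, with the methyl group as the reference.

For the numbers that come, unless the sentence names something else, read every energy as electronic energy at B3LYP-D3(BJ)/def2-SVP in the gas phase and every barrier as measured from the complex of the two partners. The charges are IAO charges and the bond orders are of Wiberg's kind, in the IAO basis.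

The atoms to look at on the path are C8 and C1, and O4 and C6, the pairs of the two new bonds. In the calculation, the point at 2% of the stretch of the path in which the bonds change has an electronic energy at B3LYP-D3(BJ)/def2-SVP in the gas phase of 8.7 kcal/mol above the complex of the two partners, with 2.75 Å for C8-C1 (bond order 0.05), 2.65 Å for O4-C6 (0.05).

Where on this path does the transition state lie? The transition state comes at 48% of the stretch of the path in which the bonds change.

How high does that transition state stand? The calculation gives an 18.5 kcal/mol barrier at B3LYP-D3(BJ)/def2-SVP in the gas phase, in electronic energy, above the complex of the two partners, and beside it stands a 22.1 kcal/mol barrier at ωB97M-V/def2-TZVP//B3LYP-D3(BJ)/def2-SVP in the gas phase, in electronic energy, above the complex of the two partners.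

How far have the bond changes come at that transition state? Judged by how far the bond changes have come at the transition state, 36% on average (under 40% early, over 60% late), the transition state is early; the per cent of the stretch says where it lies on the way, which is another measure. The path has a single stage.

What has become of the pairs C8-C1 and O4-C6 at the close of the stretch in which the bonds change? On the computed path, the point at 100% of the stretch of the path in which the bonds change has an electronic energy at B3LYP-D3(BJ)/def2-SVP in the gas phase of 16.7 kcal/mol below the complex of the two partners, with 1.61 Å for C8-C1 (bond order 0.95), 1.58 Å for O4-C6 (0.86).

At 100% of that stretch the path is not yet at its end: the energy there lies 6.8 kcal/mol above the minimum at the product end of the path. The step as a whole has a reaction energy of -23.5 kcal/mol at B3LYP-D3(BJ)/def2-SVP in the gas phase, in electronic energy, between the minima at the two ends of the path.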